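I start with what is drawn. The methoxymethyl member is `C=C[C+](C=C)COC` and the 3-furyl member is `C=C[C+](C=C)c1ccoc1`. I see the same skeleton in both: a central carbon with the formal positive charge, and two arms, each with a carbon-carbon double bond. The labelled step for the methoxymethyl member is `COC[C+]([CH:9]=[CH2:7])[CH:1]=[CH2:2]>>COCC1=[CH:1][CH2:2][CH2:7][CH+:9]1`. The 3-furyl member has the same labels.

I read the bonds now. C7-C2 forms. C1-C2 and C7-C9 drop to single bonds. The product has a five-membered ring.

Where is the varied group? It stands on the central carbon. That carbon is bonded to C1 and C9. C1 carries C2, and C9 carries C7. The group stands on neither C2 nor C7. I place it next to C1 and C9, on an atom whose bond to C1 rises to a double bond.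

What differs between the two groups? The methoxymethyl group reaches the central carbon through a methylene carbon, with the oxygen behind it. The 3-furyl group reaches it through a carbon of its own five-membered ring, and that ring holds one oxygen.

So I have two questions. What does this swap do to the barrier? And what does each transition state look like?

I fix the convention for energies now: barriers are counted from the reactant at its lowest located minimum; unless something else is named they are given in electronic energy, in the gas phase, at ωB97M-V/def2-TZVP//B3LYP-D3(BJ)/def2-SVP. I take the barrier of the step: from the 3-furyl member to the methoxymethyl member the barrier in electronic energy above the reactant at its lowest located minimum at ωB97M-V/def2-TZVP//B3LYP-D3(BJ)/def2-SVP in the gas phase goes down by 7.5 kcal/mol, from 14.3 kcal/mol to 6.8 kcal/mol.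

I turn to the transition states. Charges are IAO charges and bond orders are Wiberg bond orders in the IAO basis, at B3LYP-D3(BJ)/def2-SVP. I begin with the one bond that forms. How far has C7-C2 come? The share of its change in bond order that C7-C2 has made at the transition state of the methoxymethyl member, 33%, is smaller than that at the transition state of the 3-furyl member, 41%.

Where does each transition state stand along its path? The transition state of the methoxymethyl member is early, and the transition state of the 3-furyl member is central.

I move to the two atoms of the new bond. What charge do they carry? The charge on C7 at the transition state of the 3-furyl member, -0.18 e, and that at the transition state of the methoxymethyl member, -0.17 e, are about the same. At C2 the calculation has a charge of -0.16 e on C2 at the transition state of the methoxymethyl member and a charge of -0.18 e on C2 at the transition state of the 3-furyl member.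

Where does each step end? I look at the drawn products. Each has a double bond between C1 and the carbon with the group, and the formal positive charge on C9. The reaction energy in electronic energy between the separate, relaxed molecules of the two sides at ωB97M-V/def2-TZVP//B3LYP-D3(BJ)/def2-SVP in the gas phase for the methoxymethyl member, -22.6 kcal/mol, is lower than that for the 3-furyl member, -10.6 kcal/mol.

I close with the barriers once again, from the geometry calculation: the barrier in electronic energy above the reactant at its lowest located minimum at B3LYP-D3(BJ)/def2-SVP in the gas phase for the methoxymethyl member, 8.6 kcal/mol, is lower than that for the 3-furyl member, 16.1 kcal/mol.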